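`O=C[C:4]#[N+:7][S-:8].O=C(c1ccco1)[CH:1]=[CH2:5]`

Start with the bonds to be made, C4-C5 and S8-C1, as the labels place them in `O=C[C:4]#[N+:7][S-:8].O=C(c1ccco1)[CH:1]=[CH2:5]>>O=C[C:4]1=[N:7][S:8][C@@H:1](C(=O)c2ccco2)[CH2:5]1`. As drawn, from left to right, this step is a 1,3-dipolar cycloaddition of a nitrile sulfide to an alkene.

The nitrile sulfide is `O=C[C:4]#[N+:7][S-:8]`, an open chain. An aldehyde group stands on C4, C4 carries a triple bond to N7, and N7 is joined to S8. As drawn, N7 bears a positive formal charge and S8 a negative one. C4 has no hydrogen: its only neighbours are the aldehyde carbon and N7.

The alkene is `[CH2:5]=[CH:1]C(=O)c1ccco1`. Its two reacting carbons are differently dressed. C5 is a bare methylene end with two hydrogens, while C1 has one hydrogen and the ketone carbonyl. That carbonyl carbon links on to a furan ring, at the ring carbon next to the ring oxygen.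

The labels pair the ends this way: C4 of the nitrile sulfide goes to the methylene end C5, and S8 goes to C1, the carbon that holds the ketone. N7 gains no new partner and stays between C4 and S8. C5-C1 drops to a single bond, and C4-N7, a triple bond in the reactant as drawn, is a double bond in the product. No bond breaks outright. The aldehyde group, the ketone carbonyl and the furan ring stay as drawn on both sides.

What is new in the product `O=C[C:4]1=[N:7][S:8][C@@H:1](C(=O)c2ccco2)[CH2:5]1` is a five-membered ring with sulfur and nitrogen side by side. C1 is now a stereocentre, drawn as one configuration, and neither N7 nor S8 carries a formal charge.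

The geometries come from B3LYP-D3(BJ)/def2-SVP; the barriers, electronic energies in the gas phase, count from the complex of the two partners. Counted from the separated molecules this step's barrier at M06-2X/def2-TZVP is 1.5 kcal/mol: the two first bind to a complex 8.3 kcal/mol below them, and it is from that complex that the climb to the saddle point starts; so the barriers here count from it. 9.8 kcal/mol at M06-2X/def2-TZVP, 9.3 kcal/mol at ωB97M-V/def2-TZVP: this step's barrier moves by -0.5 kcal/mol between the two. Of its class 667 steps are computed alike: for them that move has a median of -0.9 kcal/mol, and eight of ten lie between -1.5 kcal/mol and -0.3 kcal/mol: this step lies inside that span. What to allow for on a next step of this class computed alike: 0.6 kcal/mol around the barrier at M06-2X/def2-TZVP with the class's median added, as in eight of ten or more of these steps. For this step the sum is 8.9 kcal/mol and the barrier at ωB97M-V/def2-TZVP 9.3 kcal/mol: 0.4 kcal/mol apart, within the allowance; taken as it is, the barrier at M06-2X/def2-TZVP misses that at ωB97M-V/def2-TZVP by 0.5 kcal/mol; this step is itself among the 667 steps counted.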